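`C/[C:5](=[N:4]\CC#N)[O:6][c:7]1ccccc1`

A: C5 carries a methyl group, a double bond to N4 and a single bond to O6. O6 is bonded to C7 of a phenyl ring, and N4 bears a cyanomethyl group. The step as drawn is `C/[C:5](=[N:4]\CC#N)[O:6][c:7]1ccccc1>>C[C:5]([N:4](CC#N)[c:7]1ccccc1)=[O:6]`.

B: Which bonds have to change?

A: C7-N4 forms and C7-O6 breaks. C5-N4 drops to a single bond, and O6-C5 rises to a double bond. The phenyl ring ends up on N4, and O6 ends up as the carbonyl oxygen. The step drawn here, read from left to right, is a Chapman rearrangement.

B: What would one expect from the structures alone?

A: The forecaster pictured N4 attacking C7 through a four-membered arrangement of C5, N4, C7 and O6. The forecaster reasoned that a ring without an electron-withdrawing substituent would raise the barrier. It argued that the cyano group should also weaken N4 as a nucleophile. The forecaster judged that the four-membered arrangement would force a poor angle of approach.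

B: And the sequence of events?

A: The forecaster reasoned that N4 would have to bond to C7 before C7-O6 could let go, on the mistaken premise that unassisted cleavage would leave a phenoxide-like fragment with no stabilization (such cleavage would in fact take the oxygen off the ring and leave a phenyl cation or radical). It expected the transition state near the midpoint, with both partial bonds of comparable length. The forecaster concluded that the path would run in one stage, since an unactivated ring could not hold a discrete addition complex.

B: Then on to the calculation. What are its terms?

A: Unless something else is named, an energy here is an electronic energy at B3LYP-D3(BJ)/def2-SVP in the gas phase, and a barrier is counted from the minimum at the reactant end of the path. By bond order is meant the Wiberg bond order in the IAO basis.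

B: Take C7-N4 and C7-O6 near the start of the stretch.

A: At 1% of the stretch of the path in which the bonds change the electronic energy at B3LYP-D3(BJ)/def2-SVP in the gas phase is 19.7 kcal/mol above the minimum at the reactant end of the path, with C7-N4 at 2.22 Å (bond order 0.06), C7-O6 at 1.44 Å (0.91).

B: Where does the transition state lie?

A: The transition state comes at 45% of the stretch of the path in which the bonds change. As for its character, the blind forecast that the transition state would be central holds: the two forming and breaking bonds have made 46% of their change in bond order at the transition state, on average: by that measure (under 40% early, over 60% late) it is central; where it lies on the way, in per cent of the stretch, is another measure.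

B: How high is it?

A: The calculation gives a barrier in electronic energy above the minimum at the reactant end of the path at ωB97M-V/def2-TZVP//B3LYP-D3(BJ)/def2-SVP in the gas phase that comes to 44.3 kcal/mol. The path itself carries a barrier in electronic energy above the minimum at the reactant end of the path at B3LYP-D3(BJ)/def2-SVP in the gas phase that comes to 42.6 kcal/mol. The blind forecast of 38.0 kcal/mol for the barrier in electronic energy above the minimum at the reactant end of the path at B3LYP-D3(BJ)/def2-SVP in the gas phase was 4.6 kcal/mol too low.

B: Do C7-N4 and C7-O6 change one after the other?

A: C7-N4 reaches half of its change at 46% of the stretch of the path in which the bonds change, and C7-O6 reaches half of its change at 48% of that stretch. The blind forecast that C7-N4 would change before C7-O6 along the path stays open: the calculation does not settle it.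

B: And the shape of the path?

A: The forecast that the path would run in one stage holds: along the path the bonds change in one stage.

B: Now C7-N4 and C7-O6 near the far side of the stretch.

A: At 97% of the stretch of the path in which the bonds change the electronic energy at B3LYP-D3(BJ)/def2-SVP in the gas phase is 3.9 kcal/mol above the minimum at the reactant end of the path, with C7-N4 at 1.51 Å (bond order 0.94), C7-O6 at 2.27 Å (0.03). At 97% of that stretch the path is not yet at its end: the energy there lies 21.5 kcal/mol above the minimum at the product end of the path. The step has a reaction energy in electronic energy between the minima at the two ends of the path at B3LYP-D3(BJ)/def2-SVP in the gas phase that comes to -17.6 kcal/mol.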